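What could the forecaster see, and what not? It saw the two drawn structures, the bonds that change, the method and the medium. It saw no number of the calculation. The reaction is `[H]/N=[C:8](/[C:6](C)=O)[C:2](C)=[CH2:7]>>C[C:6](=O)[CH2:7][C:2](C)=[C:8]=N`. In the reactant `[H]/N=[C:8](\[C:2](=[CH2:7])C)[C:6](C)=O` the acetyl carbon C6 is bonded to the imine carbon C8, and C2 carries a methyl group and a double bond to the methylene carbon C7. In the product `C[C:6](=O)[CH2:7][C:2](C)=[C:8]=N` C6 is bonded to C7. So C6-C7 forms and C8-C6 breaks. C2-C7 drops to a single bond, and C8-C2 rises to a double bond. The four reacting atoms C6, C8, C2 and C7 make up a four-membered ring at the saddle point.

What has to be known about the shape of that ring? The forecaster pictured C6 bridging C8 and C7 while weakly bonded to both. It reasoned that the carbonyl group could take up and give back electron density during the shift, so an acyl carbon should sit in such a bridge more readily than an alkyl carbon would. The forecaster expected both partial bonds to have about the same length. It reasoned that the breaking bond would be the slightly longer one, because the leaving acyl carbon would be loosened from C8 more than it had committed to C7. The forecaster judged the product to be the less stable side, yet it concluded that the transition state would be central. On the height, the forecaster argued that a four-membered cyclic arrangement and a twisted allylic frame would be costly, and that the methyl group on C2 should help somewhat.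

How long are the two partial bonds? The calculation gives 2.03 Å for C6-C7 and 1.97 Å for C8-C6 at the transition state. The guess that the breaking bond would be the slightly longer of the two partial bonds does not hold. How strong are they? A convention comes before the answer: the charges are IAO charges and the bond orders are of Wiberg's kind, in the IAO basis, at B3LYP-D3(BJ)/def2-SVP on the data set's geometries. The calculation gives a C6-C7 bond order of 0.43 at the transition state and a C8-C6 bond order of 0.40. The two other sides of the ring show a C8-C2 bond order of 1.23 and a C2-C7 bond order of 1.23. On how far each has come: C6-C7 has made 45% of its change in bond order, and C8-C6 has made 58% of its change in bond order. For the pair, on average the two forming and breaking bonds stand at 52% of their change in bond order. Where does the charge sit? The calculation finds C6 with a charge of 0.36 e and C7 with a charge of -0.38 e.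

How high is the saddle point? A word on the energies is needed now: unless something else is named, an energy here is an electronic energy at B3LYP-D3/TZVP in the gas phase, and a barrier is counted from the reactant as the data set optimised it on its own. The RGD1 data set gives the energies, at B3LYP-D3/TZVP; ours, on the set's geometries, are the bond orders and charges, at B3LYP-D3(BJ)/def2-SVP; the set assigned the saddle point to this reaction with a trained classifier, and it reports no path followed from it at a DFT level. The calculation gives a barrier of 68.9 kcal/mol in electronic energy at B3LYP-D3/TZVP in the gas phase (above the reactant as the data set optimised it on its own). How do the two sides compare? The calculation gives a reaction energy of 4.3 kcal/mol in electronic energy at B3LYP-D3/TZVP in the gas phase (between the molecules of the two sides, each as the data set optimised it on its own). The way back has a reverse barrier in electronic energy at B3LYP-D3/TZVP in the gas phase (above the product as the data set optimised it on its own) that comes to 64.6 kcal/mol.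

Now the verdicts, item by item. On the forming bond: the blind forecast of 2.05 Å for C6-C7 at the transition state was 0.02 Å too long, which counts as a hit. On the breaking bond: the forecast of 2.10 Å for C8-C6 was 0.13 Å too long, which counts as a hit. On the position of the saddle point: the blind forecast that the transition state would be central holds: this is a central transition state. On the height: the blind forecast of 42.0 kcal/mol for the barrier in electronic energy at B3LYP-D3/TZVP in the gas phase (above the reactant as the data set optimised it on its own) was 26.9 kcal/mol too low.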